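Which bonds have to be made and which have to be broken in `O=C(C(F)(F)F)[C:4](/[CH:5]=[CH:3]\[CH:8]=[CH2:1])=[C:10]=[O:9]>>O=C(C(F)(F)F)[C:4]1=[CH:5][CH:3]=[CH:8][CH2:1][C:10]1=[O:9]`? Reading the two structures atom by atom, one new bond is needed: C10-C1 forms, joining the ketene carbon C10 to the methylene end C1. No bond marked for breaking appears anywhere in the drawing. The rest is a change of bond orders along the chain. In the reactant the chain runs C1, C8, C3, C5, C4, C10, with double bonds at C8-C1 and C5-C3 and a cumulated pair at C4-C10 and C10-O9. On the right, C10-C4 drops to a single bond, C5-C3 drops to a single bond and C8-C1 drops to a single bond, while C4-C5 rises to a double bond and C3-C8 rises to a double bond. The trifluoroacetyl group stands on C4 in both structures. Counting around the drawn product gives a ring of six members.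

The step drawn here, read from left to right, is a six-electron ring closure of a dienylketene to a cyclohexa-2,4-dienone.

A drawing holds atoms and bonds. It holds no distance along the way and no energy. So what has to be known? Where on the path does the transition state lie, how high does it stand, does the path pass through one stage or several, and what separates its two ends?

Two conventions have to be fixed ahead of any number. Unless something else is named, an energy here is an electronic energy at B3LYP-D3(BJ)/def2-SVP in the gas phase, and a barrier is counted from the minimum at the reactant end of the path. Bond orders are Wiberg bond orders in the IAO basis.

The pair of atoms to watch is C10 and C1, which share no bond in the reactant. Where do they stand near the opening of the stretch in which the bonds change, and what is the energy there? At 5% of the stretch of the path in which the bonds change the electronic energy at B3LYP-D3(BJ)/def2-SVP in the gas phase is 3.3 kcal/mol above the minimum at the reactant end of the path, with C10-C1 at 2.60 Å (bond order 0.07).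

The next place to look is the saddle point. Where does it stand? The transition state comes at 47% of the stretch of the path in which the bonds change. Judged by how far the bond changes have come, the transition state is early.

A position says nothing yet of height, and a careful reader wants that height from more than one method. How high is the saddle point? The calculation finds a barrier in electronic energy above the minimum at the reactant end of the path at B3LYP-D3(BJ)/def2-SVP in the gas phase that comes to 7.5 kcal/mol. Beside it stands a barrier in electronic energy above the minimum at the reactant end of the path at ωB97M-V/def2-TZVP//B3LYP-D3(BJ)/def2-SVP in the gas phase that comes to 11.5 kcal/mol.

Is there any stop on the way, any intermediate to account for? The path runs in one stage.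

And the new bond itself: how far along the stretch must the path run for it to reach the midpoint of its change? C10-C1 reaches half of its change at 60% of the stretch of the path in which the bonds change.

Once more the eye goes to the pair C10 and C1, now on the far side of the saddle point, at the close of the stretch. What distance, bond order and energy does the molecule have there? At 99% of the stretch of the path in which the bonds change the electronic energy at B3LYP-D3(BJ)/def2-SVP in the gas phase is 16.9 kcal/mol below the minimum at the reactant end of the path, with C10-C1 at 1.61 Å (bond order 0.92). At 99% of that stretch the path is not yet at its end: the energy there lies 6.8 kcal/mol above the minimum at the product end of the path. The step carries a -23.7 kcal/mol reaction energy in electronic energy between the minima at the two ends of the path at B3LYP-D3(BJ)/def2-SVP in the gas phase.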